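`C[n:6]1[n:8][n:7][c:2](-c2ccc(-c3ncco3)cc2)[n:3]1`

A methyl group sits on N6 and a para-substituted phenyl ring sits on C2 in the reaction as drawn, `C[n:6]1[n:8][n:7][c:2](-c2ccc(-c3ncco3)cc2)[n:3]1>>C[N-:6][N+:3]#[C:2]c1ccc(-c2ncco2)cc1.[N:8]#[N:7]`. The step drawn here, read from left to right, is a loss of dinitrogen from a 2-substituted tetrazole to a nitrile imine. The tetrazole ring of the reactant has five atoms, four of them nitrogen and one carbon. In ring order they are N6, N8, N7, C2 and N3, with N3 bonded to N6. The phenyl ring is bonded to C2 through one of its carbons, and the carbon para to that one bears an oxazole ring, a five-membered ring with one oxygen and one nitrogen, attached through the carbon between those two heteroatoms. N8, N7 and N3 carry no substituent. Two bonds break: C2-N7 and N6-N8. No bond forms in the step as drawn. These two cuts take N8 and N7 out of the ring as one unit, the dinitrogen molecule, in which N8-N7 is drawn as a triple bond. The other product is an open chain of the methyl carbon, N6, N3, C2 and the aryl group. In this nitrile imine, C2-N3 is drawn as a triple bond. N3 bears a formal positive charge and N6 a formal negative charge, and the molecule is neutral overall. C2 has two neighbours in the product, N3 and a phenyl carbon, and N6 has two, N3 and the methyl carbon. Every barrier here is an electronic energy at B3LYP-D3(BJ)/def2-SVP; a barrier is counted from the reactant at its lowest located minimum; no structure was relaxed in a solvent model: each such model acts on the gas-phase geometries as they are. The barrier of this step is 44.0 kcal/mol in the gas phase, 47.2 kcal/mol in a conductor-like polarizable continuum model of acetonitrile; the shift with the change of medium is +3.2 kcal/mol. Across the 274 steps counted in this class, the median of the shifts is +3.0 kcal/mol, and +1.0 kcal/mol to +3.6 kcal/mol is the span of eight in ten; this step belongs to those counted and lies within that span. Where a further step of this class comes in, add 3.0 kcal/mol to the value in the gas phase, and the result estimates that step's barrier in the conductor-like model of acetonitrile, in most cases within 2.0 kcal/mol (so far does the span reach from its median); the margin is as wide as the shift scatters in the class and says nothing of a model's accuracy; at 2.0 kcal/mol the margin is over half of the median's 3.0 kcal/mol: the rule says which way the barrier shifts rather than how far. For the step at hand, 44.0 kcal/mol plus 3.0 kcal/mol gives 47.0 kcal/mol; computed in the conductor-like model of acetonitrile, the barrier is 47.2 kcal/mol, so that 0.2 kcal/mol lies between the two, inside the margin; had nothing been added, 3.2 kcal/mol would lie between the two.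

How often such an estimate holds was counted on some computed cases of the class; for further cases it may hold less often.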